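Which groups sit on or next to the reacting atoms of `N#C[C:4]1=[CH:2][CH:7]=[CH:1]CC1.O=[N+]([O-])[C:9]#[C:6]C(F)(F)F>>N#C[C@:4]12CC[C@H:1]([CH:7]=[CH:2]1)[C:6](C(F)(F)F)=[C:9]2[N+](=O)[O-]`?

As drawn, from left to right, this step is a Diels-Alder reaction with an alkyne as the dienophile.

C4, one end of the diene unit, carries the cyano group. C1, the other end, carries a hydrogen. A pair of methylene carbons links C1 to C4 through the saturated part of the ring. On the alkyne, C9 carries the nitro group and C6 carries the trifluoromethyl group.

What is each molecule on the left? The cyclohexadiene is a six-membered carbon ring with the double bonds C4-C2 and C7-C1, joined through the single bond C2-C7. The alkyne is an open chain built around the triple bond C9-C6.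

Which bonds are new on the right? Two bonds form, C4-C9 and C1-C6. They link the ends of the diene unit to the two alkyne carbons, with C4 joined to the carbon bearing the nitro group and C1 joined to the carbon bearing the trifluoromethyl group.

Which bonds are gone? None breaks outright as drawn, and no atom leaves. The change among the existing bonds is one of order. C4-C2 drops to a single bond, C7-C1 drops to a single bond, and C2-C7 rises to a double bond. C9-C6, triple on the left, is a double bond on the right.

What stands on the right? It is one bicyclic molecule with C4 and C1 as its bridgeheads. Three bridges of two atoms each join them: C2 and C7, C9 and C6, and the methylene pair. C4 is now bound to four carbons, and C1 to three carbons and a hydrogen.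

By reaction energy is meant the difference between the separate, relaxed molecules of the two sides; the comparison is of electronic energies in the gas phase; the geometries come from B3LYP-D3(BJ)/def2-SVP and stay the same at both levels.

For this step the calculation gives a reaction energy of -52.0 kcal/mol at B3LYP/def2-SVP and of -63.6 kcal/mol at B3LYP-D3(BJ)/def2-SVP: the reaction energy shifts by -11.6 kcal/mol.

In this class, with 121 steps counted, shifts run from -10.8 kcal/mol to -6.9 kcal/mol in eight cases of ten, with a median of -8.6 kcal/mol; among those counted, this step lies under that span.

As to a further step of the class, the class's rule gives its reaction energy at B3LYP-D3(BJ)/def2-SVP as the one at B3LYP/def2-SVP less 8.6 kcal/mol, give or take 2.2 kcal/mol (how far the span above reaches from its median); such a margin covers the move from one level to the other and says nothing of the error left at the second.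

Applied to this step, the rule turns -52.0 kcal/mol into -60.6 kcal/mol (less 8.6 kcal/mol); the value computed at B3LYP-D3(BJ)/def2-SVP is -63.6 kcal/mol; the difference, 3.0 kcal/mol, is outside the margin.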